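Let us start with what the forecaster had on the board and what it lacked. It had the drawn reactant, `C/[CH:3]=[CH:1]\[CH2:4][O:7]/[CH:2]=[CH:6]/C1CC1`, and the drawn product, `C[C@@H:3]([CH:1]=[CH2:4])[C@@H:6](C1CC1)[CH:2]=[O:7]`. It had the list of bonds that change, the level, the medium, and the word that the six reacting atoms sit in a boat. It had no computed number at all.

We read the drawing ourselves. O7 links the methylene carbon C4 to the vinyl carbon C2. C3 carries a methyl group and C6 carries a cyclopropyl ring. In the product C6-C3 is a new bond and O7-C4 is lost. C2-O7 rises to a double bond, and C4-C1 rises to a double bond. C6-C2 drops to a single bond, and C1-C3 drops to a single bond. The atoms C3, C1, C4, O7, C2 and C6 close the loop.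

Now the forecaster's line of thought. The forecaster reasoned that the boat would cost something over the alternative arrangement of the two three-atom fragments. It expected a further penalty from the methyl and cyclopropyl groups, since they sit on the two carbons that must join. It thought that the cyclopropyl group could give back only a small electronic benefit at C6. From these ingredients it guessed its barrier. On the geometry, the forecaster argued that the oxygen lone pairs should ease the loosening of the bond to C4. The breaking bond was therefore expected to be stretched beyond a normal single bond yet to stay short of the forming distance. The forecaster pictured a saddle point balanced between the two ends of the path.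

We turn to the optimised saddle point, and we take geometry before energy. The breaking bond starts with O7-C4 measuring 1.42 Å at the reactant end of the path, and the saddle point shows O7-C4 measuring 2.06 Å at the transition state. The forecast of 1.95 Å for O7-C4 was 0.11 Å too short, which counts as a hit. For the forming bond we find C6-C3 measuring 2.54 Å, on the way to C6-C3 measuring 1.56 Å at the product end of the path. On this distance, the blind forecast of 2.25 Å for C6-C3 at the transition state was 0.29 Å too short.

The mode that carries the system over the top has a single imaginary frequency of 349i cm-1. Within that motion, O7-C4 makes up 62% of the stretching of the two forming and breaking bonds in the imaginary mode.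

How far has each bond come? A word on definitions: bond orders are Wiberg bond orders in the IAO basis and charges are IAO charges, at B3LYP-D3(BJ)/def2-SVP. The two partial bonds show an O7-C4 bond order of 0.34 at the transition state and a C6-C3 bond order of 0.24. In terms of progress, O7-C4 has made 65% of its change in bond order, while C6-C3 has made 25% of its change in bond order. The four bonds around the rest of the loop come next on the board: we write a C2-O7 bond order of 1.45 and a C4-C1 bond order of 1.44. Beside them go a C6-C2 bond order of 1.46 and a C1-C3 bond order of 1.51. Oxygen carries a charge of -0.33 e on O7 at the reactant end of the path and a charge of -0.43 e on O7 at the transition state. For the pair of partial bonds, on average the two forming and breaking bonds stand at 45% of their change in bond order. As to where the saddle point lies along the path, the blind forecast that the transition state would be central holds: the saddle point is central.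

Now the energies, and we fix the convention: unless something else is named, an energy here is an electronic energy at ωB97M-V/def2-TZVP on geometries from B3LYP-D3(BJ)/def2-SVP in the gas phase, and a barrier is counted from the minimum at the reactant end of the path. The step ends with a reaction energy of -17.6 kcal/mol in electronic energy between the minima at the two ends of the path at ωB97M-V/def2-TZVP//B3LYP-D3(BJ)/def2-SVP in the gas phase. The height depends on the functional we ask. One answer is a barrier in electronic energy above the minimum at the reactant end of the path at B3LYP-D3(BJ)/def2-SVP in the gas phase that comes to 29.0 kcal/mol. Another is a barrier in electronic energy above the minimum at the reactant end of the path at M06-2X/def2-TZVP//B3LYP-D3(BJ)/def2-SVP in the gas phase that comes to 36.7 kcal/mol. The value we keep on the board is a barrier in electronic energy above the minimum at the reactant end of the path at ωB97M-V/def2-TZVP//B3LYP-D3(BJ)/def2-SVP in the gas phase that comes to 35.5 kcal/mol. The blind forecast of 34.0 kcal/mol for the barrier in electronic energy above the minimum at the reactant end of the path at ωB97M-V/def2-TZVP//B3LYP-D3(BJ)/def2-SVP in the gas phase was 1.5 kcal/mol too low, which counts as a hit.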